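An ethyl group, a terminal methylene and a diazene unit all sit on one carbon in the step `[H]/[N:5]=[N:4]\[C:6](=C)[CH2:1]C>>[H]/[N:5]=[N+:4](\[C-:6]=C)[CH2:1]C`. A carbon-nitrogen bond forms and a carbon-carbon bond breaks: this pattern the step shares with the other members of its class, steps that start from one molecule, all from two public data sets, all recomputed alike. The class takes in which changing bonds share an atom and leaves out all else in a structure; in size the members go up to 10 non-hydrogen atoms.

What is the reactant? It is a neutral molecule with no ring. C6 is an alkene carbon with three neighbours: the terminal methylene by a double bond, N4 by a single bond, and C1 by a single bond. C1 is the methylene carbon of the ethyl group and bears two hydrogens and a methyl group. N4 is joined to N5 by a double bond and has C6 as its other neighbour. N5 bears the one hydrogen of the diazene unit.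

Which bonds change? The C1-C6 bond breaks and a new C1-N4 bond forms, so the ethyl group passes from C6 to N4.

What ring is there at the saddle point? C1, C6 and N4 form a three-membered ring there, and N5 lies outside it.

What does the product bear? N4 now carries the ethyl group, N5 and C6, with a formal positive charge. C6 has two neighbours, the terminal methylene and N4, and a formal negative charge.

The geometries come from B3LYP-D3(BJ)/def2-SVP; the barriers, electronic energies in the gas phase, count from the minimum at the reactant end of the path. 85.1 kcal/mol at M06-2X/def2-TZVP, 87.3 kcal/mol at ωB97M-V/def2-TZVP: this step's barrier moves by +2.2 kcal/mol between the two. The 297 steps of its class computed alike show -0.6 kcal/mol in the median for that change, eight of ten between -1.4 kcal/mol and +2.3 kcal/mol: this step lies inside that span. A median move of -0.6 kcal/mol is less than the scatter around it: the allowance counts for more than the median; the barrier at ωB97M-V/def2-TZVP of a next step computed alike is estimated by its barrier at M06-2X/def2-TZVP with the class's median added, give or take 2.9 kcal/mol: the sum lay that near in eight of ten or more of the steps counted. Taken as it is, this step's barrier at M06-2X/def2-TZVP misses the one at ωB97M-V/def2-TZVP by 2.2 kcal/mol; the class's median added gives a sum of 84.5 kcal/mol, 2.8 kcal/mol away: within the allowance; on this step the median added makes the miss larger, not smaller. This step belongs to the 297 steps counted.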